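Two bonds have to be made in `CC(C)/[CH:9]=[S+:4]/[O-:7].CO[C:1](C)=[CH2:6]>>CO[C@@:1]1(C)[C@H:9](C(C)C)[S:4][O:7][CH2:6]1`: C9-C1 and O7-C6. The step drawn here, read from left to right, is a 1,3-dipolar cycloaddition of a sulfine (a thiocarbonyl oxide) to an alkene. This sulfine has two forms, and this step starts from the one with the larger group on carbon across from the oxygen; its barrier and reaction energy count from that form alone.

I start with the sulfine, `CC(C)/[CH:9]=[S+:4]/[O-:7]`. C9 bears the isopropyl group and one hydrogen, and it is double-bonded to S4. S4 carries the formal plus charge. O7 is bonded to S4 and carries the formal minus charge. So C9, S4 and O7 are the three atoms of the dipole.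

Now the alkene, `CO[C:1](C)=[CH2:6]`. C1 bears a methoxy group and a methyl group. C6 is the methylene end. C1 and C6 share the double bond.

I connect the two partners. C9 goes to C1. O7 goes to C6. The ends of the dipole close onto the ends of the alkene, and the product `CO[C@@:1]1(C)[C@H:9](C(C)C)[S:4][O:7][CH2:6]1` has a ring of five atoms: C1, C9, S4, O7 and C6. C1 and C9 are both stereocentres as drawn.

Nothing has to be broken outright in the drawing. Two double bonds have to go, though. C9-S4 drops to a single bond. C1-C6 drops to a single bond. The transition state on this path is the endo one, with methyl as the reference group, and its reacting atoms form a ring of five atoms.

That is all I can read from the drawing. Now I fix my terms. What follows is electronic energy at B3LYP-D3(BJ)/def2-SVP in the gas phase, with each barrier counted from the complex of the two partners, wherever nothing else is named. By bond order is meant the Wiberg bond order in the IAO basis.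

I walk the path from the reactant end. Where does the transition state lie? 48% of the stretch of the path in which the bonds change lies before the transition state. The atoms to look at are C9, C1, O7 and C6. The point at 48% of the stretch of the path in which the bonds change has an electronic energy at B3LYP-D3(BJ)/def2-SVP in the gas phase of 25.9 kcal/mol above the complex of the two partners, with 2.23 Å for C9-C1 (bond order 0.38), 2.04 Å for O7-C6 (0.40).

How high is the climb? It comes out as a 25.9 kcal/mol barrier at B3LYP-D3(BJ)/def2-SVP in the gas phase, in electronic energy, above the complex of the two partners. Beside it stands a 34.9 kcal/mol barrier at ωB97M-V/def2-TZVP//B3LYP-D3(BJ)/def2-SVP in the gas phase, in electronic energy, above the complex of the two partners.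

How far have the two forming bonds come at the transition state? The two forming bonds have made 40% of their change in bond order at the transition state, on average: by that measure (under 40% early, over 60% late) it is central; where it lies on the way, in per cent of the stretch, is another measure. The path has a single stage.

Next I read C9-C1 and O7-C6 once more. The point at 73% of the stretch of the path in which the bonds change has an electronic energy at B3LYP-D3(BJ)/def2-SVP in the gas phase of 14.8 kcal/mol above the complex of the two partners, with 1.99 Å for C9-C1 (bond order 0.70), 1.78 Å for O7-C6 (0.75). The path goes on beyond the point at 73% of that stretch: the energy there is still 41.0 kcal/mol above the minimum at the product end of the path. The calculation gives a -26.2 kcal/mol reaction energy at B3LYP-D3(BJ)/def2-SVP in the gas phase, in electronic energy, between the minima at the two ends of the path. A basis as small as def2-SVP describes oxidised sulfur poorly. With the geometries unchanged, a better level, ωB97M-V/def2-TZVP, gives this step a reaction energy of -20.5 kcal/mol.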